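Student: How does one tell the four ways in which these two molecules can join apart, and which of them has which barrier?

Start with the drawings. The diene is `C[C:6]1=[CH:5]C[CH:3]=[CH:4]1`, a five-membered ring. Its conjugated carbons are C5, C6, C4 and C3; the methyl group sits on C6, an inner position, and the two ends, C5 and C3, each carry a hydrogen and are linked through the ring's methylene group. The partner is `N#C/[CH:2]=[CH:8]/Cl`. There the cyano group sits on C2 and the chlorine on C8, on opposite sides of the double bond.

The fork lies in which end meets which. In the two meta paths the new bonds are C5-C2 and C3-C8. In the two para paths the new bonds are C5-C8 and C3-C2. Each pairing comes in an endo and an exo form. The endo meta path gives `CC1=C[C@H]2C[C@@H]1[C@@H](C#N)[C@@H]2Cl`, the endo para path `CC1=C[C@H]2C[C@@H]1[C@H](Cl)[C@H]2C#N`, the exo meta path `CC1=C[C@@H]2C[C@H]1[C@@H](C#N)[C@@H]2Cl` and the exo para path `CC1=C[C@H]2C[C@@H]1[C@@H](Cl)[C@@H]2C#N`. In all four the reacting atoms form a ring of six atoms at the transition state.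

What would one say from the structures alone? The forecaster reasoned that the methyl group on C6 would enlarge the frontier coefficient on the neighbouring end C5 beyond that on C3. It reasoned that the cyano group would make C8 the site with the largest coefficient on the alkene. The forecaster concluded that pairing C5 with C8 should be the best orbital match, and it judged the meta pairing to be a poorer one. For the approach, the forecaster thought that an endo arrangement would bring a small lowering of the barrier. The forecaster judged that regiochemistry would count for more than the approach, so the order should be both para paths and then both meta paths, endo before exo each time.

Now to the transition states. One convention is needed: the bond orders are of Wiberg's kind, in the IAO basis and the charges are IAO charges, at B3LYP-D3(BJ)/def2-SVP. On the endo meta path, C5-C2 stands at 32% of its change in bond order at the transition state of the endo meta path, and C3-C8 stands at 44% of its change in bond order. On the endo para path, C5-C8 stands at 46% of its change in bond order at the transition state of the endo para path, and C3-C2 stands at 30% of its change in bond order. For the exo meta path the calculation finds that C5-C2 stands at 32% of its change in bond order at the transition state of the exo meta path, and C3-C8 stands at 42% of its change in bond order. For the exo para path, C5-C8 stands at 44% of its change in bond order at the transition state of the exo para path, and C3-C2 stands at 31% of its change in bond order. As to their place along the way, the transition state is early in all four paths.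

For the heights a second convention applies: energies are given in electronic energy at ωB97M-V/def2-TZVP//B3LYP-D3(BJ)/def2-SVP in the gas phase, unless something else is named, and a barrier is counted from the separated molecules. On the ranking, the blind forecast that the barriers would rise in the order the endo para path, the exo para path, the endo meta path and the exo meta path stays open: the calculation does not settle it: in rising order of the barrier in electronic energy above the separated molecules at ωB97M-V/def2-TZVP//B3LYP-D3(BJ)/def2-SVP in the gas phase: the endo para path, 14.2 kcal/mol, and the endo meta path, 14.4 kcal/mol, and the exo para path, 14.5 kcal/mol, and the exo meta path, 14.9 kcal/mol, about the same. Between the two endo paths, the barrier in electronic energy above the separated molecules at ωB97M-V/def2-TZVP//B3LYP-D3(BJ)/def2-SVP in the gas phase of the endo meta path and that of the endo para path lie 0.2 kcal/mol apart, which counts as about the same. In the calculation, the endo para path and the endo meta path lie too close to name a winner.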